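In `O[C:1](/N=N\C=[CH2:2])=[O:8]>>O[C:1]1([OH:8])N=NC=[CH:2]1`, which bonds change, and how far does the barrier of this step depend on the calculation behind it?

Two bonds have to be made, C1-C2 and O8-H2, and one has to be broken, C2-H2. C1-O8 drops to a single bond. Steps of two public data sets, computed anew, with the same pattern of forming, breaking and order-changing bonds between the same elements make up its class.

Start with the reactant, `[CH2:2]=C/N=N\[C:1](=[O:8])O`, which is an open chain. C1 is the carbon of a carboxylic acid group: it bears a hydroxyl group, the doubly bonded oxygen O8 and a nitrogen. That nitrogen is double-bonded to a second nitrogen, and the second nitrogen carries a vinyl group. The nitrogen-nitrogen double bond is drawn cis, with C1 and the vinyl group on the same side of it. C2 is the terminal carbon of the vinyl group, a methylene end with two hydrogens, and H2 is one of them. Counting along the chain from C1 gives two nitrogens, the inner vinyl carbon and then C2, so a bond between C1 and C2 closes a ring of five atoms.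

At the saddle point C1, C2, O8 and H2, the reacting atoms, form a ring of four atoms.

The product, `O[C:1]1([OH:8])[CH:2]=CN=N1`, is new in its five-membered ring, closed by C1-C2. C1 now bears two hydroxyl groups, one of them O8 with the former H2, along with a ring nitrogen and C2. C2 bears one hydrogen and keeps its double bond to the neighbouring carbon.

Counted from the minimum at the reactant end of the path: electronic energies, gas phase, geometries from B3LYP-D3(BJ)/def2-SVP throughout. -1.8 kcal/mol: by so much this step's barrier moves from M06-2X/def2-TZVP, 65.5 kcal/mol, to ωB97M-V/def2-TZVP, 63.7 kcal/mol. That move has a median of -0.4 kcal/mol in its class (95 steps computed alike) and runs from -1.8 kcal/mol to +0.6 kcal/mol in eight of ten: this step lies at the lower edge of that span. Between M06-2X/def2-TZVP and ωB97M-V/def2-TZVP the class's median move is small, -0.4 kcal/mol: on a next step of this class computed alike it is the allowance that counts: 1.4 kcal/mol around the barrier at M06-2X/def2-TZVP with the median added, as in eight of ten or more of these steps. This step's own sum, 65.1 kcal/mol, misses its barrier at ωB97M-V/def2-TZVP by 1.4 kcal/mol: within the allowance; taken as it is, the barrier at M06-2X/def2-TZVP misses that at ωB97M-V/def2-TZVP by 1.8 kcal/mol; this step is one of the 95 steps counted.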